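I start with what the forecaster could see. It had the two structures, the list of bonds that change, the level and the medium. It had no number from the calculation.

The reactant is `C[C@@H]1[O:6][CH:8]=[N:7][CH2:1]1`, a ring of five atoms. The product is `C[C@H]([OH:6])[CH:1]=[N+:7]=[CH-:8]`, an open chain. I read off the changes. C8-O6 breaks, and that opens the ring. C1-H1 breaks. O6-H1 forms, and the oxygen ends as a hydroxyl group on the carbon that carries the methyl group. C1, N7 and C8 stay joined in a row, drawn with a positive formal charge on N7 and a negative one on C8.

Now the forecaster's reasoning. The forecaster pictured the hydrogen crossing from C1 to O6 over the methyl-bearing carbon between them. It reasoned that such a tight transfer would be costly. The forecaster judged the product to be a charge-separated, reactive dipole and the reactant to be a stable ring. It expected the step to cost energy overall. From these two points it expected a very high barrier. The forecaster inferred that the transition state should look like the product. It expected the ring carbon-oxygen bond to be substantially stretched there. It expected the new bond from oxygen to hydrogen to be only a little beyond its final length.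

I turn to the calculation, geometry at the start. At the saddle point the calculation gives O6-H1 at 1.17 Å and C8-O6 at 1.47 Å and C1-H1 at 1.74 Å at the transition state. I want reference lengths for these. The calculation gives a C8-O6 distance of 1.35 Å at the reactant end of the path and a C1-H1 distance of 1.10 Å. For the hydroxyl bond it gives an O6-H1 distance of 0.97 Å at the product end of the path.

How far has each bond come? One convention is needed here: the bond orders are of Wiberg's kind, in the IAO basis and the charges are IAO charges, at B3LYP-D3(BJ)/def2-SVP. By the calculation, C1-H1 has made 67% of its change in bond order at the transition state, and O6-H1 has made 62% of its change in bond order. For the ring bond, C8-O6 has made 18% of its change in bond order. As for the sequence, along the path C1-H1 changes before C8-O6. The hydrogen pair has its own statement: along the path C1-H1 and O6-H1 change together. Yet the path runs in one stage.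

What moves in the imaginary mode? The calculation finds a single imaginary frequency of 1307i cm-1. In that mode, of the stretching of the three forming and breaking bonds in the imaginary mode, C1-H1 makes up 51%, and of the stretching of the three forming and breaking bonds in the imaginary mode, O6-H1 makes up 48%. The ring bond remains: of the stretching of the three forming and breaking bonds in the imaginary mode, C8-O6 makes up 1%.

Where does the saddle point stand overall? By the calculation, on average the three forming and breaking bonds stand at 49% of their change in bond order at the transition state.

Now I need energies, and another convention: energies are given in electronic energy at ωB97M-V/def2-TZVP//B3LYP-D3(BJ)/def2-SVP in the gas phase, unless something else is named, and a barrier is counted from the minimum at the reactant end of the path. The calculation gives a barrier of 89.4 kcal/mol in electronic energy above the minimum at the reactant end of the path at ωB97M-V/def2-TZVP//B3LYP-D3(BJ)/def2-SVP in the gas phase. For the whole step it gives a reaction energy of 55.4 kcal/mol in electronic energy between the minima at the two ends of the path at ωB97M-V/def2-TZVP//B3LYP-D3(BJ)/def2-SVP in the gas phase.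

I go through the guesses one by one. On the height: the blind forecast of 68.0 kcal/mol for the barrier in electronic energy above the minimum at the reactant end of the path at ωB97M-V/def2-TZVP//B3LYP-D3(BJ)/def2-SVP in the gas phase came out 21.4 kcal/mol too low. On the place of the saddle point: the blind forecast that the transition state would be late does not hold: the transition state is central. On the new hydroxyl bond: the blind forecast of 1.28 Å for O6-H1 at the transition state came out 0.11 Å too long, which counts as a hit. On the ring bond: the forecast of 2.05 Å for C8-O6 came out 0.58 Å too long.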